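`C[N-:5][N+:6]#[C:4]C(F)(F)F.CC(=O)[C:1](C)=[CH2:8]>>CC(=O)[C@:1]1(C)[N:5](C)[N:6]=[C:4](C(F)(F)F)[CH2:8]1`

`C[N-:5][N+:6]#[C:4]C(F)(F)F.C[C:1](C)=[CH2:8]>>C[N:5]1[N:6]=[C:4](C(F)(F)F)[CH2:8][C:1]1(C)C`

The pair shown is made of two reactions of a single class: from left to right as drawn, a 1,3-dipolar cycloaddition of a nitrile imine to an alkene each time.

The acetyl member and the methyl member share their left-hand partner, the nitrile imine `C[N-:5][N+:6]#[C:4]C(F)(F)F`: a chain of C4, N6 and N5, with a trifluoromethyl group on C4, a methyl group on N5, a formal negative charge on N5 and a formal positive charge on N6. Each member pairs it with an alkene whose double bond joins C1 to the methylene end C8, and C1 carries a methyl group in both. In the acetyl member the alkene is `[CH2:8]=[C:1](C)C(C)=O`; in the methyl member it is `[CH2:8]=[C:1](C)C`. The right-hand side of each reaction holds one molecule, `CC(=O)[C@@:1]1(C)[CH2:8][C:4](C(F)(F)F)=[N:6][N:5]1C` for the acetyl member and `C[N:5]1[N:6]=[C:4](C(F)(F)F)[CH2:8][C:1]1(C)C` for the methyl member, with a ring of five atoms: C1, N5, N6, C4 and C8. Two new bonds close that ring: C4-C8 forms, and N5-C1 forms. C8-C1 drops to a single bond, C4-N6 is drawn as a double bond on the right-hand side, and the formal charges are gone. No bond breaks as drawn. The one group that is changed is the other substituent on C1: an acetyl group in the acetyl member, a methyl group in the methyl member. On both sides of each reaction it sits directly on C1, an atom whose bonds change.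

Neither the kind of energy nor the level changes: each number is an electronic reaction energy at B3LYP-D3(BJ)/def2-SVP; right-hand side less left-hand side, taken between the separate, relaxed molecules of the two sides: that is either member's reaction energy; a difference of 1.0 kcal/mol or less is too close to call; above that, the lower reaction energy is the more negative or less positive one; reactants and products keep their gas-phase structures, and the solvent model is applied to these in a single-point calculation.

The reaction energies in the gas phase are -67.8 kcal/mol (the acetyl member) and -70.1 kcal/mol (the methyl member); the difference comes to 2.3 kcal/mol, and the lower value belongs to the methyl member.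

In a conductor-like polarizable continuum model of toluene the reaction energy of the acetyl member is -67.5 kcal/mol and that of the methyl member -70.1 kcal/mol: a difference of 2.6 kcal/mol, and the methyl member lies lower.

Subtracting the acetyl member's reaction energy from the methyl member's gives the energy of a formal exchange: the methyl member's reaction forwards, the acetyl member's backwards.

The step from the gas phase to the conductor-like model of toluene changes the reaction energy of the acetyl member by +0.3 kcal/mol and that of the methyl member by 0.0 kcal/mol; the difference reads -2.3 kcal/mol in the gas phase and -2.6 kcal/mol in the conductor-like model of toluene and so changes by 0.3 kcal/mol.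

For this class the count runs over 149 pairs, which draw on 178 reactions: one reaction energy shifts by 0.7 kcal/mol and a pair's difference by 0.4 kcal/mol (median sizes); in eight pairs out of ten the difference changes by 0.6 kcal/mol at most; a lower member can be named in the gas phase in 101 pairs: in the conductor-like model of toluene the same member is lower in 92, the other in none, and the call is too close in 9; this pair is part of that count.

For a pair of the class that was not counted, the difference in the gas phase serves as the estimate in the conductor-like model of toluene, to within 0.6 kcal/mol eight times out of ten; the lower member stays the lower in 92 of 101 pairs that can be ranked; single reaction energies are shifted more, but less than twice as much: 0.7 kcal/mol against 0.4 kcal/mol in the median; the 0.6 kcal/mol reflects how the differences scatter, not how accurate the continuum model is.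

Held against that rule, this pair's difference changes by 0.3 kcal/mol, within the rule's 0.6 kcal/mol; in the gas phase as in the conductor-like model of toluene, the lower reaction energy belongs to the methyl member.

How often such an estimate holds was counted on some computed cases of the class; for further cases it may hold less often.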